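`C[CH:4]([C:1](O)=[O:7])[CH:2](NN)[OH:6]`

O7-H6 to be made, H6-O6 and C4-C2 to be broken: how high is the barrier of this step, `C[CH:4]([C:1](O)=[O:7])[CH:2](NN)[OH:6]>>C[CH:4]=[C:1](O)[OH:7].NN[CH:2]=[O:6]`, and where does it stand among its like? The bonds that change in this step: a hydrogen-oxygen bond forms, a carbon-carbon bond breaks, a hydrogen-oxygen bond breaks, a carbon-carbon single bond becomes a double bond, a carbon-oxygen single bond becomes a double bond and a carbon-oxygen double bond becomes a single bond; the members of its class, steps that start from one molecule, drawn from two public data sets and recomputed here, share this pattern. Of a structure only the changing bonds, and which of them have an atom in common, decide on membership; 10 non-hydrogen atoms is the largest member's size. The reactant is a single molecule, a carboxylic acid. Its carboxyl carbon C1 carries the doubly bonded oxygen O7 and a hydroxyl group, and is bonded to C4. C4 bears a methyl group and one hydrogen, and is bonded to C2. C2 bears one hydrogen, a hydrazino group through one of its two nitrogens, and the hydroxyl oxygen O6, whose hydrogen is H6. H6 passes from O6 to O7 and C4-C2 breaks, which splits the molecule in two. At the saddle point the reacting atoms form a ring of six atoms. One product is an alkene: C1-C4 rises to a double bond, C1-O7 drops to a single bond, and C1 now bears two hydroxyl groups. The other product is the formyl compound of hydrazine: C2-O6 rises to a double bond, and C2 now bears O6, the hydrazino group and its hydrogen. Both barriers are electronic energies in the gas phase, counted from the minimum at the reactant end of the path, on geometries from B3LYP-D3(BJ)/def2-SVP. +7.6 kcal/mol: by so much this step's barrier moves from B3LYP-D3(BJ)/def2-SVP, 23.8 kcal/mol, to ωB97M-V/def2-TZVP, 31.4 kcal/mol. Among the 36 steps of its class computed alike the median move is +6.0 kcal/mol; between +4.0 kcal/mol and +7.6 kcal/mol lie eight of ten: this step lies at the upper edge of that span. Take the barrier at B3LYP-D3(BJ)/def2-SVP of a next step computed alike and add the median of its class; the barrier at ωB97M-V/def2-TZVP should lie within 2.0 kcal/mol of that: it held in eight of ten or more of these steps. Taken as it is, this step's barrier at B3LYP-D3(BJ)/def2-SVP misses the one at ωB97M-V/def2-TZVP by 7.6 kcal/mol; adding the median gives 29.8 kcal/mol and leaves 1.6 kcal/mol: within the allowance. This step is itself among the 36 steps counted.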